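The forecaster could see two structures and the list of bonds that change; it could see no number of the calculation. The reaction as drawn is `FC(F)[C:3]#[N+:6][S-:8].CC[C:2]#[C:4]C(=O)OC>>CC[c:2]1[s:8][n:6][c:3](C(F)F)[c:4]1C(=O)OC`. The step drawn here, read from left to right, is a 1,3-dipolar cycloaddition of a nitrile sulfide to an alkyne. Partner A is `FC(F)[C:3]#[N+:6][S-:8]`, which bears C3, N6 and S8, and partner B is `CC[C:2]#[C:4]C(=O)OC`, which bears C2 and C4.

What can be read off the drawing? In partner A, C3 carries the difluoromethyl group and is triply bonded to N6, and N6 bears S8 at the end of the chain, with a formal plus on N6 and a formal minus on S8. In partner B, C2 carries the ethyl group and C4 carries the ester group. C3-C4 and S8-C2 are the new bonds. The product holds a five-membered ring.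

What the drawing leaves open is how high the pass is and what the structure at its top looks like. The forecaster thought the nitrile sulfide reactive and the alkyne activated by its ester. It reasoned that the barrier would still have to pay for bending the linear dipole and distorting the alkyne. The forecaster reasoned that the overlap between C3 and C4 would be the stronger one, so C3-C4 should be the shorter contact at the transition state. The forecaster argued that sulfur was large and its bonds long, so S8-C2 should be the longer contact. The forecaster also reasoned that the step would be strongly exothermic, so the transition state should lie early, with both forming bonds still long.

A sceptic wants the terms fixed before any energy is weighed: energies are given in electronic energy at ωB97M-V/def2-TZVP//B3LYP-D3(BJ)/def2-SVP in the gas phase, unless something else is named, and a barrier is counted from the separated molecules. How much does the whole step release? For the overall change the calculation arrives at a reaction energy of -98.4 kcal/mol in electronic energy between the separate, relaxed molecules of the two sides at ωB97M-V/def2-TZVP//B3LYP-D3(BJ)/def2-SVP in the gas phase.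

How high, then, is the pass? The computed path has a 4.3 kcal/mol barrier in electronic energy above the separated molecules at ωB97M-V/def2-TZVP//B3LYP-D3(BJ)/def2-SVP in the gas phase. The blind forecast of 15.0 kcal/mol for the barrier in electronic energy above the separated molecules at ωB97M-V/def2-TZVP//B3LYP-D3(BJ)/def2-SVP in the gas phase lies 10.7 kcal/mol over the calculated value.

What does reaching that point cost each molecule? The electronic distortion energy of partner B at B3LYP-D3(BJ)/def2-SVP in the gas phase, 9.1 kcal/mol, is smaller than that of partner A, 11.2 kcal/mol. What stands against that cost? The two partners meet with an electronic interaction energy of -19.8 kcal/mol between the two distorted partners at the transition state at B3LYP-D3(BJ)/def2-SVP in the gas phase. And which pair of frontier orbitals lies closer? The gap from the HOMO of partner A to the LUMO of partner B at B3LYP-D3(BJ)/def2-SVP, 5.6 eV, is smaller than the gap from the HOMO of partner B to the LUMO of partner A at B3LYP-D3(BJ)/def2-SVP, 5.9 eV.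

Next come the distances. How long is C3-C4 at the top of the pass? The finished ring has a C3-C4 distance of 1.44 Å at the product end of the path, and the optimised structure at the top has a C3-C4 distance of 2.33 Å at the transition state. The forecast of 2.25 Å for C3-C4 is 0.08 Å shorter than the calculated value and counts as a hit.

The same question goes to the sulfur contact. The finished ring has an S8-C2 distance of 1.72 Å at the product end of the path, and the optimised structure at the top has an S8-C2 distance of 2.75 Å at the transition state. The forecast of 2.65 Å for S8-C2 is 0.10 Å shorter than the calculated value and counts as a hit.

Now for bond orders and charges: bond orders are Wiberg bond orders in the IAO basis and charges are IAO charges, at B3LYP-D3(BJ)/def2-SVP. How many stages does the path have? The path runs in one stage.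

What has happened to the electrons on S8 by the top of the pass? The atom carries -0.06 e on S8 at the reactant end of the path, and then 0.06 e on S8 at the transition state.

What remains of the old multiple bonds? The structure at the top has a bond order of 2.23 for C3-N6 and a bond order of 2.50 for C4-C2. And the new bonds? Here the calculation has a bond order of 0.21 for C3-C4 and a bond order of 0.22 for S8-C2. C3-C4 has covered 17% of the way to its product bond order, and S8-C2 has covered 18% of the way to its product bond order. On average the two forming bonds stand at 18% of their change in bond order. The blind forecast that the transition state would be early holds: this is an early transition state.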